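I start with what is drawn. `CCc1cccc([C:8]#[N+:2][S-:3])c1` is a chain of three atoms, C8, N2 and S3, with an aryl ring on C8 and sulfur at the open end. The ring carries an ethyl group, meta to C8. `N#C[C:7]#[C:9]C#N` is an alkyne, C7 and C9, with a cyano group on each carbon. The other member, `O=Cc1cccc([C:8]#[N+:2][S-:3])c1`, has a formyl group in that same meta position. Nothing else differs. C8-C7 forms and S3-C9 forms. The drawn product `CCc1cccc(-c2nsc(C#N)c2C#N)c1` has a five-membered ring. I commit to this much: the change sits on the aryl ring. It is on no atom that gains a bond, and it is next to none.

What would one expect from the structures alone? The forecaster reasoned that the filled orbital of the dipole would mix into the empty orbital of the alkyne. It reasoned that a more electron-rich dipole should then have a lower barrier. The forecaster expected the ethyl group to donate weakly, and it expected the formyl group to pull density out of the dipole. It concluded that the ethyl member would have the lower barrier. It expected a gap small enough to call the two barriers effectively the same.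

What follows is electronic energy at ωB97M-V/def2-TZVP on geometries from B3LYP-D3(BJ)/def2-SVP in the gas phase wherever nothing else is named, with each barrier counted from the separated molecules. The blind forecast that the two barriers would come out about the same does not hold: the barrier in electronic energy above the separated molecules at ωB97M-V/def2-TZVP//B3LYP-D3(BJ)/def2-SVP in the gas phase for the ethyl member, 2.4 kcal/mol, is lower than that for the formyl member, 3.6 kcal/mol. On the size of the gap, the blind forecast of 0.7 kcal/mol for the gap between the two barriers in electronic energy above the separated molecules at ωB97M-V/def2-TZVP//B3LYP-D3(BJ)/def2-SVP in the gas phase came out 0.5 kcal/mol too small. The effect of the one change, then: the barrier in electronic energy above the separated molecules at ωB97M-V/def2-TZVP//B3LYP-D3(BJ)/def2-SVP in the gas phase of the ethyl member lies 1.2 kcal/mol below that of the formyl member.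

Now I go to the saddle points and read each member's bonds. C8 carries the aryl ring. The next bond to ask about is C8-C7, then S3-C9, and I also want the charges on the four atoms that gain a bond. By bond order is meant the Wiberg bond order in the IAO basis, by charge the IAO charge, at B3LYP-D3(BJ)/def2-SVP. The two members are about the same in the C8-C7 distance, the S3-C9 distance, the charge on C8, the charge on S3, the charge on C7 and the charge on C9, all at the transition state. Where on the path does each saddle point sit? The transition state is early in both members.

Now where the step ends. Both members close the same ring on the same alkyne. The reaction energy in electronic energy between the separate, relaxed molecules of the two sides at ωB97M-V/def2-TZVP//B3LYP-D3(BJ)/def2-SVP in the gas phase for the formyl member, -88.9 kcal/mol, and that for the ethyl member, -88.4 kcal/mol, are about the same.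

I have one more thing to check: the barriers on the level of the geometries. The barrier in electronic energy above the separated molecules at B3LYP-D3(BJ)/def2-SVP in the gas phase for the ethyl member, -0.2 kcal/mol, is lower than that for the formyl member, 1.8 kcal/mol.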